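Which bonds have to be made and broken in `COC[C:1]1=[CH:8][C@@H:2]([SiH3:7])[CH:3]=[CH:9]1>>COC[C:1]1=[CH:9][C@H:3]([SiH3:7])[CH:2]=[CH:8]1`? Si7-C3 forms and Si7-C2 breaks. These are the only two bonds that appear or vanish in the drawing, and both are bonds to the same silicon atom. All hydrogens stay on the carbons that carry them.

What carries these two bonds? The reactant is a cyclopentadiene, a ring of five carbon atoms that run C1, C8, C2, C3, C9 around the ring. C1 bears the methoxymethyl group. C2 is the one saturated ring carbon, and it holds the silyl group and a hydrogen. C8, C3 and C9 each carry one hydrogen. The two double bonds of the ring are C1-C8 and C3-C9.

What must the double bonds do? With silicon bound to C3, that carbon is saturated and C2 is not, so the ring has to rearrange its bonding. C3-C9 drops to a single bond. C1-C8 drops to a single bond. C2-C8 rises to a double bond. C9-C1 rises to a double bond. All four of these bonds lie in the ring.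

What does the product look like? C3 is now the saturated ring carbon, holding the silyl group and a hydrogen, and C1 still bears the methoxymethyl group. C2 and C3 are neighbours, so the silyl group moves by one ring position. Read outward from C1, the connections are the same on both sides of the arrow: a double bond to a ring carbon with one hydrogen, then the saturated carbon. Only the handedness drawn at the saturated carbon differs, so reactant and product are mirror images of each other.

How high is the barrier of this shift?

Energies are electronic, at B3LYP-D3(BJ)/def2-SVP; the barrier is counted from the minimum at the reactant end of the path; each number in a solvent rests on single points at the gas-phase geometries and is set against the gas phase; 0.5 kcal/mol or less counts as about the same. For this shift the calculation gives a barrier of 14.7 kcal/mol in the gas phase. This path joins the two mirror-image structures drawn above.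

For acetonitrile, the conductor-like model lowers the barrier by 0.6 kcal/mol; SMD lowers it by 0.5 kcal/mol: the second counts as about the same as in the gas phase. For toluene, the conductor-like model lowers the barrier by 0.3 kcal/mol; SMD lowers it by 0.1 kcal/mol: both count as about the same as in the gas phase. Acetonitrile and toluene leave the barrier about where the other does, 0.3 kcal/mol apart, both in the conductor-like model.

The charges are IAO charges. The labelled atoms are the five ring carbons C1, C2, C3, C8 and C9 and the silicon atom Si7, and the bonds that change at them are Si7-C3, which forms, Si7-C2, which breaks, C2-C8 and C9-C1, which rise to double bonds, and C3-C9 and C1-C8, which drop to single bonds. The labelled atoms bear about as much charge, whatever its sign, at the transition state as at the reactant end of the path. In every 100 steps computed alike whose labelled atoms bear about as much charge, signs aside, at the transition state, acetonitrile in the conductor-like model lowers the barrier in 51, raises it in 16 and leaves it about the same in 33: this step belongs to the 51 with the lower barrier; in SMD acetonitrile leaves this step's barrier about the same.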